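Start with what you can read off the drawing, with no calculation in hand. On the left you have the azide `CC(C)(C)[N:2]=[N+:9]=[N-:3]`: a tert-butyl group sits on N2, N9 stands in the middle with the formal plus charge, and N3 at the open end carries the formal minus charge. Its partner is the alkyne `FC[C:4]#[CH:7]`. Which groups sit on the triple bond? C7 carries a single hydrogen, and C4 carries the fluoromethyl group, whose fluorine stands one carbon away from C4.

Now put both sides of the step next to each other: `CC(C)(C)[N:2]=[N+:9]=[N-:3].FC[C:4]#[CH:7]>>CC(C)(C)[n:2]1[n:9][n:3][c:4](CF)[cH:7]1`.

As drawn, from left to right, this step is a 1,3-dipolar cycloaddition of an azide to an alkyne.

What must happen at the atoms? Two bonds form, N2-C7 and N3-C4. You can check this on the right-hand side of the drawing: the tert-butyl group stays on N2, the fluoromethyl group stays on C4, and the hydrogen stays on C7. Does the drawing show a bond breaking? It shows none: N2-N9, N9-N3 and C7-C4 remain as links between the same atoms. The product holds a five-membered ring.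

The drawing leaves the energies and the place of the transition state open, and those are what you and I follow now, from the reactant end of the path onward. Two conventions come with the numbers. For the energies, unless something else is named, barriers are counted from the complex of the two partners and given in electronic energy, in the gas phase, at B3LYP-D3(BJ)/def2-SVP. For the bonds, the bond orders are of Wiberg's kind, in the IAO basis. The path runs in one stage.

Where does the transition state lie? 31% of the stretch of the path in which the bonds change lies before the transition state. Look at N2-C7 and N3-C4 at that point. 31% into the stretch of the path in which the bonds change, the electronic energy at B3LYP-D3(BJ)/def2-SVP in the gas phase stands at 20.8 kcal/mol above the complex of the two partners; N2-C7 is 2.17 Å long (bond order 0.30), N3-C4 is 2.18 Å long (0.29).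

How high is the barrier, then? The calculation gives a barrier of 20.8 kcal/mol at B3LYP-D3(BJ)/def2-SVP in the gas phase, in electronic energy, above the complex of the two partners. Right beside it stands a barrier of 23.8 kcal/mol at ωB97M-V/def2-TZVP//B3LYP-D3(BJ)/def2-SVP in the gas phase, in electronic energy, above the complex of the two partners.

How far have the two forming bonds come on their way at this saddle point? Early or late is judged here by the bond orders: on average the two forming bonds have come 22% of their way at the transition state (early under 40%, late over 60%), which makes it early; the place on the way, in per cent of the stretch, is a second measure.

Now look again at N2-C7 and N3-C4. 98% into the stretch of the path in which the bonds change, the electronic energy at B3LYP-D3(BJ)/def2-SVP in the gas phase stands at 51.5 kcal/mol below the complex of the two partners; N2-C7 is 1.44 Å long (bond order 1.20), N3-C4 is 1.39 Å long (1.27).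

Take care: the point at 98% of that stretch is not the path's end: its energy stands 18.1 kcal/mol above the minimum at the product end of the path. For the step as a whole, the calculation finds a reaction energy of -69.6 kcal/mol at B3LYP-D3(BJ)/def2-SVP in the gas phase, in electronic energy, between the minima at the two ends of the path.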